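I begin with the groups next to the metal. `[RhH2+:3]<-1<-2(<-[CH:4]([C@@]3(C)[C@@H]([C@@H]4[C@@H]([C@@H](O)C3)[C@H](C)C(O4)=O)C(=C)CO)=[CH2:1]1)(<-[OH]C)<-[P:5](c1ccccc1)(CC[P:2]2(c1ccccc1)c1ccccc1)c1ccccc1>>[RhH+:3]<-1(<-[P:5](c2ccccc2)(c2ccccc2)CC[P:2]1(c1ccccc1)c1ccccc1)(<-[OH]C)[C@H:4]([C@]1([C@H](C(CO)=C)[C@H]2OC(=O)[C@@H](C)[C@@H]2[C@H](C1)O)C)[CH3:1]` The ligands of Rh3 at the start include bis(diphenylphosphino)ethane and methanol. A neural network potential named OrbMol v2 provided both geometries and energies. An arrow in the drawing shows a ligand atom that lends electrons to the metal, and neighbouring carbons with arrows are held side-on as one unit. Also on Rh3 I count H3, a second hydrogen and the alkene C1-C4. C1 is the bare end of that alkene, and C4 carries a ring carbon with a methyl group. The rest of the skeleton holds a lactone ring, two hydroxyl groups and a second alkene. What happens here is a hydride shift from a cationic rhodium dihydride to the end carbon of a bound alkene. Now I read the bonds. C1-H3 forms while Rh3-H3 and Rh3-C1 turn into an agostic contact. The drawing leaves it out, but at the end H3 and C1 are still held by Rh3, an agostic contact. The system is a cation with one charge, taken without a counterion. The alkene starts lined up with the bond from Rh3 to H3, so no turn is in the barrier.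

The forecast saw a note on the starting form, the drawing and the kind of step, and no number. The forecaster took the metal for an electron-poor cationic center and thought the aligned alkene needed little reorganization, so it expected an easy transfer. It judged that the crowded secondary alkyl at C4, next to the quaternary ring carbon and facing the phenyl groups, would raise the barrier a little and trim the driving force. It reasoned that a hydride opposite a phosphorus atom was loosened, which helped. It weighed the new carbon-hydrogen and metal-alkyl bonds against the lost metal-hydrogen bond and alkene hold, and settled on a moderately downhill step, with an agostic contact partly filling the open site. It placed the saddle early to middling, with Rh3-H3 stretched only modestly.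

OrbMol v2 was fitted to ωB97M-V/def2-TZVPD; a small network trained at that level on similar steps corrected the electronic energies. Now I turn to the energies. The measure is gas-phase electronic energy, from the starting minimum. I find a climb of 2.8 kcal/mol to the saddle point. The path began from a single starting conformer. The guess of 8.0 kcal/mol for the barrier lay 5.2 kcal/mol too high. The end lies 2.6 kcal/mol below the start. The guess for end minus start, -6.0 kcal/mol, proved 3.4 kcal/mol too low. I also get a barrier of 5.4 kcal/mol for the way back. In one direction, forward or back, the barrier lies near the method's error. The electronic energies hold no zero-point energy, and a hydrogen moves in this step.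

Where does the moving hydrogen sit? At the top Rh3-H3 comes to 1.61 Å; it is 1.57 Å at the outset and 1.83 Å at the finish. For Rh3-H3 at the transition state the forecast stood at 1.68 Å, 0.07 Å too long. Next I check the end carbon. At the outset Rh3-C1 is 2.25 Å, at the top 2.23 Å, at the finish 2.30 Å. C1-H3 is 1.19 Å at the finish. No length is given for C1-H3 in the transition state, where the method is less certain. Then I read the old alkene and the metal's other contacts. C4-C1 stands at 1.42 Å at the top, against 1.37 Å at the outset and 1.50 Å at the finish. Rh3-C4 runs from 2.16 Å at the top to 2.07 Å at the finish. Rh3-P2 runs from 2.38 Å at the outset to 2.34 Å at the top and to 2.25 Å at the finish. Rh3-P5 is 2.31 Å at the top, against 2.27 Å at the outset and 2.36 Å at the finish. One limit stays with me. Forms with the ligands rearranged were not computed.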